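`[cH:8]1[cH:9][n:6][n:10][cH:5][n:7]1.CC(C)(C)[CH:1]=[CH2:2]>>CC(C)(C)[C@H:1]1[C@@H:5]2[N:10]=[N:6][C@@H:9]([CH:8]=[N:7]2)[CH2:2]1`

`[cH:8]1[cH:9][n:6][n:10][cH:5][n:7]1.[CH2:2]=[CH2:1]>>[CH:8]1=[N:7][C@@H:5]2[N:10]=[N:6][C@H:9]1[CH2:2][CH2:1]2`

As drawn, from left to right, either reaction is a Diels-Alder reaction of an azine with an alkene or allene.

Same in both: the azine, a six-membered ring running C8, C9, N6, N10, C5, N7 and back to C8. N6 and N10 are bonded to each other, and N7 stands between C5 and C8. The alkene partner brings C1 and C2, and it adds across the ring carbons C5 and C9, which lie opposite each other in the ring.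

Two bonds form, C9-C2 and C5-C1, and no bond breaks as drawn. In the ring, C9-N6, N10-C5, C8-C9 and C5-N7 each drop to a single bond, while N6-N10 and C8-N7 each rise to a double bond. In the partner, C2-C1 drops to a single bond.

The one change is the group on C1. In the hydrogen member it is hydrogen, and the partner is plain ethene. In the tert-butyl member it is a tert-butyl group, standing directly on an atom that gains a bond. C2 is a methylene end in both.

Each product is bicyclic and keeps every atom of both partners: C5 and C9 are the bridgeheads, joined by three two-atom bridges, one of two nitrogens, one of carbon and nitrogen, one of two carbons.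

No structure is optimised anew for either level: the geometries are those of B3LYP-D3(BJ)/def2-SVP; all barriers here are electronic energies in the gas phase; the two barriers have the same kind of zero: the separated molecules; no lower barrier is named where the two lie within 1.0 kcal/mol.

At B3LYP/def2-SVP the barrier is 27.9 kcal/mol for the tert-butyl member and 21.9 kcal/mol for the hydrogen member, a gap of 6.0 kcal/mol with the hydrogen member as the lower.

The tert-butyl member comes to a barrier of 17.2 kcal/mol at B3LYP-D3(BJ)/def2-SVP, the hydrogen member to one of 14.9 kcal/mol: the two lie 2.3 kcal/mol apart, and the hydrogen member has the lower barrier.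

Set against B3LYP/def2-SVP, B3LYP-D3(BJ)/def2-SVP moves the tert-butyl member's barrier by -10.7 kcal/mol and the hydrogen member's by -7.0 kcal/mol; the hydrogen member's barrier less the tert-butyl member's makes a gap of -6.0 kcal/mol before the change and of -2.3 kcal/mol after, a move of 3.7 kcal/mol.

Over 319 counted pairs, made of 277 reactions of this class, 10.9 kcal/mol is the median size of a barrier's move and 0.9 kcal/mol that of a gap's; eight of ten gaps move by 2.1 kcal/mol or less; the order that is called at B3LYP/def2-SVP, in 210 pairs, stands at B3LYP-D3(BJ)/def2-SVP in 143, is turned round in 3 and is too close to call in 64; the class's count takes in this pair too.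

Where a further pair of the class comes in, what the gap is at B3LYP/def2-SVP serves as the estimate at B3LYP-D3(BJ)/def2-SVP, and eight of ten stay within 2.1 kcal/mol of that; a barrier by itself moves by 10.9 kcal/mol in the median, at least twice as far as a gap (0.9 kcal/mol); these numbers leave aside how near either level comes to the truth.

The gap of this pair moves by 3.7 kcal/mol, which lies beyond the 2.1 kcal/mol that covers eight cases of ten; and the order stands: the lower barrier is the hydrogen member's at B3LYP/def2-SVP and at B3LYP-D3(BJ)/def2-SVP.

How often such an estimate holds was counted on some computed cases of the class; for further cases it may hold less often.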